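The bonds to be made and broken are read off the reaction as drawn, `C/[N:8]=[CH:7]/[O:6][c:3]1ccc(-c2ccc([N+](=O)[O-])cc2)cn1>>C[N:8]([CH:7]=[O:6])[c:3]1ccc(-c2ccc([N+](=O)[O-])cc2)cn1`: C3-N8 forms and C3-O6 breaks. C3 is the carbon of the pyridine ring that stands next to the ring nitrogen. On the left it carries O6, and O6 is joined to C7, a carbon with one hydrogen and a double bond to N8, which bears the methyl group. On the right the same ring carbon carries N8 directly. O6-C7 rises to a double bond and C7-N8 drops to a single bond, which leaves C7 and O6 as a formyl group on N8. The nitrophenyl group on the pyridine ring is drawn alike on both sides. The step drawn here, read from left to right, is a Chapman rearrangement.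

The saddle point between these two structures and the minima on both sides were optimised at B3LYP-D3(BJ)/def2-SVP in the gas phase. Two further levels, B3LYP/def2-SVP and ωB97M-V/def2-TZVP, are single points on those same structures. What height does the passage of C3 from O6 to N8 have? How far apart do the levels place it? And what energy separates the two ends of the step? Unless something else is named, an energy here is an electronic energy at B3LYP-D3(BJ)/def2-SVP in the gas phase and a barrier is counted from the reactant at its lowest located minimum.

The differences come ahead of the barriers themselves. The first single point keeps the basis set of the optimisation: from B3LYP-D3(BJ)/def2-SVP to B3LYP/def2-SVP//B3LYP-D3(BJ)/def2-SVP the barrier, counted from the reactant at its lowest located minimum, moves by 0.5 kcal/mol: the two values count as about the same; both barriers are in electronic energy in the gas phase. The second changes functional and basis set at once: from B3LYP-D3(BJ)/def2-SVP to ωB97M-V/def2-TZVP//B3LYP-D3(BJ)/def2-SVP the barrier, counted from the reactant at its lowest located minimum, moves by 0.1 kcal/mol: the two values count as about the same; both barriers are in electronic energy in the gas phase.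

The barriers stand in the same order. For the passage of C3 from O6 to N8, the calculation finds a barrier that comes to 38.4 kcal/mol in electronic energy above the reactant at its lowest located minimum at B3LYP-D3(BJ)/def2-SVP in the gas phase. The first single point gives a barrier that comes to 38.9 kcal/mol in electronic energy above the reactant at its lowest located minimum at B3LYP/def2-SVP//B3LYP-D3(BJ)/def2-SVP in the gas phase. The second single point yields a barrier that comes to 38.3 kcal/mol in electronic energy above the reactant at its lowest located minimum at ωB97M-V/def2-TZVP//B3LYP-D3(BJ)/def2-SVP in the gas phase.

Now the other end of the step, where C3-N8 stands as the new bond and O6 belongs to the formyl group. Between the two minima the calculation places a -23.9 kcal/mol reaction energy in electronic energy between the reactant and the product, each at its lowest located minimum at B3LYP-D3(BJ)/def2-SVP in the gas phase. The first single point assigns a -22.2 kcal/mol reaction energy in electronic energy between the reactant and the product, each at its lowest located minimum at B3LYP/def2-SVP//B3LYP-D3(BJ)/def2-SVP in the gas phase. The second single point assigns a -21.6 kcal/mol reaction energy in electronic energy between the reactant and the product, each at its lowest located minimum at ωB97M-V/def2-TZVP//B3LYP-D3(BJ)/def2-SVP in the gas phase.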